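`C[CH:1]=[N+:2]=[N-:4].c1coc(C[C:6]#[CH:5])n1>>C[C@@H:1]1[N:2]=[N:4][CH:5]=[C:6]1Cc1ncco1`

`[CH2:1]=[N+:2]=[N-:4].c1coc(C[C:6]#[CH:5])n1>>c1coc(C[C:6]2=[CH:5][N:4]=[N:2][CH2:1]2)n1`

Taken from left to right as drawn, the one reaction is a 1,3-dipolar cycloaddition of a diazo compound to an alkyne and so is the other.

Same in the methyl member and the hydrogen member: the alkyne on the left-hand side, with its triple bond C6-C5. C5 is the terminal carbon and bears one hydrogen; C6 bears a methylene link to an oxazole ring. Beside the alkyne on the left stands the diazo compound, with the chain C1, N2, N4, a formal plus on N2 and a formal minus on N4. The right-hand side of each reaction is one molecule, a five-membered ring of C1, N2, N4, C5 and C6, with no formal charges. Two bonds stand there that the left-hand side lacks: C1-C6 forms and N4-C5 forms. No bond is gone outright. C1-N2 drops from a double to a single bond, and C6-C5 drops from a triple to a double bond.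

The one changed group is on C1. The methyl member has a methyl group there and the hydrogen member has a hydrogen in its place. On the left, that position is on the diazo carbon; on the right, it is on the ring carbon bonded to N2 and C6. On both sides the group sits directly on an atom whose bonds change.

Lower means more negative or less positive, and a lower member is named only where the two differ by more than 1.0 kcal/mol; both reaction energies are defined alike: the difference between the separate, relaxed molecules of the two sides, with the left-hand side subtracted; only the medium changes; the reaction energies stay electronic and at B3LYP-D3(BJ)/def2-SVP; the same structures, those optimised in the gas phase, are used in both media.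

In the gas phase the methyl member shows a reaction energy of -58.5 kcal/mol, the hydrogen member one of -56.7 kcal/mol; the two differ by 1.8 kcal/mol, with the methyl member the lower.

For the reaction energy in a conductor-like polarizable continuum model of toluene the calculation returns -59.0 kcal/mol for the methyl member and -57.1 kcal/mol for the hydrogen member, so that the methyl member lies 1.9 kcal/mol lower.

The hydrogen member's reaction energy less the methyl member's equals the energy of an exchange on paper, in which the hydrogen member's reaction runs forwards and the methyl member's backwards.

From the gas phase to the conductor-like model of toluene, -0.5 kcal/mol is the shift of the methyl member's reaction energy and -0.4 kcal/mol that of the hydrogen member's; with its sign, the difference is +1.8 kcal/mol before and +1.9 kcal/mol after the change, 0.1 kcal/mol apart.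

Within the class (329 counted pairs from 315 reactions), one reaction energy shifts by 0.5 kcal/mol and a pair's difference by 0.3 kcal/mol (median sizes); in eight pairs out of ten the difference changes by 0.8 kcal/mol at most; 261 pairs can be ranked in the gas phase, and in the conductor-like model of toluene the ranking is unchanged in 241, reversed in none and lost, as too close, in 20; this pair was itself counted.

For a pair of the class that was not counted, no correction is applied: the difference in the gas phase is taken over in the conductor-like model of toluene, and eight times out of ten that misses by 0.8 kcal/mol or less; of the 261 ranked pairs the ranking survives in 241; for a single reaction energy the median shift is 0.5 kcal/mol, above the difference's 0.3 kcal/mol yet under two times that; what is measured is the change of medium, not the error of the continuum model.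

For this pair the rule is off by 0.1 kcal/mol, a miss within the 0.8 kcal/mol that covers eight pairs in ten; the methyl member stays the lower member, in the gas phase and in the conductor-like model of toluene.

How often such an estimate holds was counted on some computed cases of the class; for further cases it may hold less often.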